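`CC(C)/[N:7]=[CH:1]/[O:8][C:3](C)=O>>CC(C)[N:7]([C:3](C)=O)[CH:1]=[O:8]`

`C[C:3](=O)[O:8]/[CH:1]=[N:7]/CC#N>>C[C:3](=O)[N:7](CC#N)[CH:1]=[O:8]`

The two reactions shown share their class: either one, taken from left to right as drawn, is a Mumm rearrangement.

Same core in the isopropyl member and the cyanomethyl member: on the left-hand side, the acetyl carbon C3 is bonded to O8, O8 to C1, and C1 is double-bonded to N7. On the right-hand side, N7 carries the acetyl group through C3, and C1 is a formyl carbon attached to N7. Both members, same bookkeeping: N7-C3 is the new bond, and O8-C3 is gone. C1-N7 drops to a single bond. C1-O8 rises to a double bond. The one group that changes is the substituent on N7: isopropyl in the isopropyl member, cyanomethyl in the cyanomethyl member. On both sides of each reaction it sits directly on N7, an atom whose bonds change, attached through its own carbon. In the cyanomethyl member, the cyano group stands on the methylene carbon next to N7.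

The level B3LYP-D3(BJ)/def2-SVP and the gas phase are common to the four reaction energies; lower means more negative or less positive, and a lower member is named only where the two differ by more than 1.0 kcal/mol; one definition serves both members: right-hand side less left-hand side, taken between the reactant and the product, each at its lowest located minimum; the four numbers rest on the structures optimised at B3LYP-D3(BJ)/def2-SVP, on which the harmonic frequencies are computed at the same level; the conditions behind a free energy are an ideal gas at 1 atm for each molecule, and 298.15 K.

The isopropyl member's reaction energy in electronic energy amounts to -16.6 kcal/mol, the cyanomethyl member's to -18.0 kcal/mol; the two differ by 1.4 kcal/mol, with the cyanomethyl member the lower.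

In free energy, -14.5 kcal/mol is computed as the reaction energy of the isopropyl member, -16.7 kcal/mol as that of the cyanomethyl member, so that the cyanomethyl member lies 2.2 kcal/mol lower.

On paper, the cyanomethyl member's reaction forwards and the isopropyl member's backwards add up to an exchange, whose energy is the cyanomethyl member's reaction energy less the isopropyl member's.

As the kind of energy changes, the isopropyl member's reaction energy shifts by +2.1 kcal/mol, the cyanomethyl member's by +1.3 kcal/mol; that takes the difference from -1.4 kcal/mol to -2.2 kcal/mol: a change of 0.8 kcal/mol.

From 109 reactions of this class 136 pairs were formed and counted: this change of the kind of energy shifts a reaction energy by 1.6 kcal/mol and the difference within a pair by 0.6 kcal/mol, median sizes; in eight pairs out of ten the difference changes by at most 1.0 kcal/mol; a lower member can be named in electronic energy in 96 pairs: in free energy the same member is lower in 91, the other in none, and the call is too close in 5; that count includes this pair.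

For a pair of the class that was not counted, the difference in free energy can be put equal to the one in electronic energy, a rule that is off by 1.0 kcal/mol or less eight times out of ten; the ranking is kept in 91 of 96 ranked pairs; single reaction energies are shifted at least twice as much, 1.6 kcal/mol against 0.6 kcal/mol in the median; agreement between the two settings is counted; the accuracy of the harmonic treatment is a separate matter.

Carried over unchanged, this pair's difference would be off by 0.8 kcal/mol, within the 1.0 kcal/mol allowed; the ranking is the same both times: the cyanomethyl member lies lower in electronic energy and in free energy.

How often such an estimate holds was counted on some computed cases of the class; for further cases it may hold less often.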